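I start with the drawing: `c1([C@H]2[CH:1]Oc3c(ccc(/C=C/C(=O)O/C=C\c4ccc(c(c4)O)O)c3)O2)cc(c(cc1)O)O.[CH:6](C#N)=[CH2:7]>>C(=C/c1cc(O)c(cc1)O)/OC(=O)/C=C/c1ccc2c(c1)O[C@@H:1]([C@@H](O2)c1ccc(c(O)c1)O)[CH2:7][CH:6]C#N`. C1 is a ring carbon with one hydrogen and an open valence. One neighbour of C1 is a ring oxygen, and that oxygen sits on the fused benzene ring. The other neighbour is the ring carbon that bears the dihydroxyphenyl group. The unsaturated ester chain hangs on the fused benzene ring, and none of its atoms is labelled. In the acrylonitrile, C6 carries the cyano group. C7 is the methylene end of the double bond. The change drawn is an addition of a carbon radical to an alkene with an acceptor group. Now the bonds. C1-C7 forms. No bond breaks as drawn. C7-C6 drops to a single bond. In the product, the open valence stands on C6, beside the cyano group, and C1 is a stereocentre as drawn. I have three questions. How far apart are C1 and C7 in the transition structure? How long is C7-C6 there? How large is the barrier?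

The calculation returns C1-C7 of length 2.32 Å at the saddle point, with C7-C6 of length 1.36 Å at the transition state. The acrylonitrile side shows a C7-C6 length of 1.33 Å at the start of the path. The optimised product has a C1-C7 length of 1.54 Å at the product end of the path, with C7-C6 measuring 1.49 Å at the end of the path.

Now I turn to the energies. Behind both energies and geometries stands OrbMol v2, a neural network potential. For these numbers, values are gas-phase electronic energy, measured from the partners' complex. The step costs a 4.8 kcal/mol barrier. Where does it finish? The calculation reports a -24.9 kcal/mol reaction energy from the first minimum to the last. The start is one located arrangement of the partners, in one conformer, which need not be the lowest. The potential imitates ωB97M-V in def2-TZVPD. Not drawn is a hydrogen bond at the start and at the saddle point, from a hydroxyl hydrogen of the substrate to a nitrile nitrogen of the acrylonitrile.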